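A: One bond has to be made and none broken in `C/[CH:4]=[CH:7]/[CH-:9][N+:2](C1CCCC1)=[CH2:3]>>C[C@H:4]1[CH2:3][N:2](C2CCCC2)[CH:9]=[CH:7]1`: C3-C4 forms. Around it, N2-C3 and C7-C4 each drop to a single bond, and C9-C7 rises to a double bond.

B: What sits on the reacting atoms?

A: C4 carries a methyl group, N2 a cyclopentyl group, and C3 is a methylene end. C9 and C7 each bear one hydrogen. N2 is drawn with a plus sign, C9 with a minus sign. The product holds a five-membered ring.

A: The step drawn here, read from left to right, is a 1,5-electrocyclisation of a C-vinyl azomethine ylide.

B: How close do C3 and C4 come at the saddle point?

A: The optimised structure there has a C3-C4 distance of 2.46 Å at the transition state, and the path ends with a C3-C4 distance of 1.55 Å at the product end of the path. One convention for what comes next: by bond order is meant the Wiberg bond order in the IAO basis, by charge the IAO charge, at B3LYP-D3(BJ)/def2-SVP.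

B: How far has the new bond come?

A: C3-C4 has made 32% of its change in bond order at the transition state, with a C3-C4 bond order of 0.43.

B: And the bonds around it?

A: The same structure has an N2-C3 bond order of 1.26, a C7-C4 bond order of 1.42 and a C9-C7 bond order of 1.50.

B: C3 and C4 are the carbons that join. What does each carry?

A: The reactant holds C3 with a charge of -0.36 e at the reactant end of the path and C4 with a charge of -0.18 e. The saddle point holds C3 with a charge of -0.30 e at the transition state and C4 with a charge of -0.16 e.

B: Where does all this lie between reactant and product, and how does the path run?

A: This is an early transition state, and the path runs in one stage.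

B: How high is the climb?

A: Unless something else is named, barriers are counted from the reactant at its lowest located minimum and given in electronic energy, in the gas phase, at ωB97M-V/def2-TZVP//B3LYP-D3(BJ)/def2-SVP. The calculation gives a 9.0 kcal/mol barrier above the reactant at its lowest located minimum, in electronic energy at ωB97M-V/def2-TZVP//B3LYP-D3(BJ)/def2-SVP in the gas phase.

B: What does a polar continuum do to that barrier?

A: Going from the gas phase to the SMD (solvation model based on density) continuum model of acetonitrile at B3LYP-D3(BJ)/def2-SVP, in electronic energy, moves the barrier, counted from the reactant at its lowest located minimum, by 0.1 kcal/mol: the two values count as about the same.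

B: Where does the step end?

A: The ring closure comes out with a -44.0 kcal/mol reaction energy between the reactant and the product, each at its lowest located minimum, in electronic energy at ωB97M-V/def2-TZVP//B3LYP-D3(BJ)/def2-SVP in the gas phase.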